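`Fc1ccc([N:2]=[N+:9]=[N-:7])cc1.c1ccc([N:3]=[C:8]=[S:5])cc1`

Look at the drawing the way you would look at two bottles on the shelf. The azide carries a fluorophenyl ring on N2, with the fluorine across the ring from N2, and the azide chain runs from N2 through N9 to N7 at the free end. The isothiocyanate carries a plain phenyl ring on N3, and C8 stands between N3 and S5. The step as drawn is `Fc1ccc([N:2]=[N+:9]=[N-:7])cc1.c1ccc([N:3]=[C:8]=[S:5])cc1>>Fc1ccc(-[n:2]2[n:9][n:7][s:5]/[c:8]2=[N:3]\c2ccccc2)cc1`. N2-C8 forms and N7-S5 forms. C8-S5 and N2-N9 each drop to a single bond. The product holds a five-membered ring of three nitrogens, one sulfur and one carbon, and both aryl rings stay as they were.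

As drawn, from left to right, this step is a 1,3-dipolar cycloaddition of an organic azide to an isothiocyanate. This way round at the carbon-sulfur double bond is one of several ways in which these two partners could add: at either double bond of the isothiocyanate group, and either way round at each; calculation alone does not settle which way such partners take in an experiment.

A chemist planning this wants one number, so how high is the climb, and from where do we count it? Does that number move with the method, or with a solvent model? Now the ground rules for the energies: the setting, unless another is named: electronic energy, ωB97M-V/def2-TZVP//B3LYP-D3(BJ)/def2-SVP, the gas phase; a barrier is measured from the separated molecules. On those terms the saddle point stands at a 23.0 kcal/mol barrier in electronic energy above the separated molecules at ωB97M-V/def2-TZVP//B3LYP-D3(BJ)/def2-SVP in the gas phase.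

The two partners also form a complex, and that minimum at the reactant end of the path is a starting point of its own. The same saddle point carries a 30.4 kcal/mol barrier in electronic energy above the complex of the two partners at ωB97M-V/def2-TZVP//B3LYP-D3(BJ)/def2-SVP in the gas phase. How far apart do the two zeros lie at the method that produced the geometries? Counted from the complex of the two partners the barrier in electronic energy at B3LYP-D3(BJ)/def2-SVP in the gas phase is 9.8 kcal/mol higher than counted from the separated molecules. One caution: in a basis of this size each partner borrows the other's basis functions once the two are close, which lowers the complex and the transition state by a few kcal/mol against the separated molecules (basis-set superposition).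

Now change the method and leave the structures alone. With the saddle point and the minima on both sides kept as optimised at B3LYP-D3(BJ)/def2-SVP, the barrier in electronic energy above the separated molecules in the gas phase comes to 18.9 kcal/mol at B3LYP-D3(BJ)/def2-SVP, 26.4 kcal/mol at B3LYP/6-31G(d), 21.9 kcal/mol at PBE0-D3(BJ)/def2-TZVP, 22.9 kcal/mol at ωB97X-D/def2-SVP and 23.0 kcal/mol at ωB97M-V/def2-TZVP. Take the shifts one by one. Set against B3LYP-D3(BJ)/def2-SVP, B3LYP/6-31G(d)//B3LYP-D3(BJ)/def2-SVP raises the barrier, counted from the separated molecules, by 7.5 kcal/mol, both in electronic energy in the gas phase. Next, set against B3LYP-D3(BJ)/def2-SVP, PBE0-D3(BJ)/def2-TZVP//B3LYP-D3(BJ)/def2-SVP raises the barrier, counted from the separated molecules, by 3.0 kcal/mol, both in electronic energy in the gas phase. And set against B3LYP-D3(BJ)/def2-SVP, ωB97X-D/def2-SVP//B3LYP-D3(BJ)/def2-SVP raises the barrier, counted from the separated molecules, by 4.0 kcal/mol, both in electronic energy in the gas phase.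

The solvent models come last, two for each of two solvents. For the pair on acetonitrile, going from the gas phase to a conductor-like polarizable continuum model of acetonitrile at B3LYP-D3(BJ)/def2-SVP, in electronic energy, raises the barrier, counted from the separated molecules, by 1.3 kcal/mol. Beside that, going from the gas phase to the SMD (solvation model based on density) continuum model of acetonitrile at B3LYP-D3(BJ)/def2-SVP, in electronic energy, moves the barrier, counted from the separated molecules, by 0.1 kcal/mol, which counts as about the same. For the pair on toluene, going from the gas phase to a conductor-like polarizable continuum model of toluene at B3LYP-D3(BJ)/def2-SVP, in electronic energy, moves the barrier, counted from the separated molecules, by 0.7 kcal/mol, which counts as about the same. Beside that, going from the gas phase to the SMD (solvation model based on density) continuum model of toluene at B3LYP-D3(BJ)/def2-SVP, in electronic energy, moves the barrier, counted from the separated molecules, by 0.2 kcal/mol, which counts as about the same.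

Where does the step lead? The calculation gives a reaction energy of -9.7 kcal/mol in electronic energy between the minima at the two ends of the path at ωB97M-V/def2-TZVP//B3LYP-D3(BJ)/def2-SVP in the gas phase. The step shows a reaction energy of -0.9 kcal/mol in electronic energy between the minima at the two ends of the path at B3LYP-D3(BJ)/def2-SVP in the gas phase.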